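Start with the dipole `CC(=O)/[CH:5]=[N+:1](\C)[CH2-:9]`. An acetyl group sits on C5, a methyl group sits on N1, and C9 is a bare methylene end. The alkene partner is `C[CH:2]=[CH2:6]` in the methyl member and `COC(=O)O[CH:2]=[CH2:6]` in the methoxycarbonyloxy member. In both, C2 is the alkene carbon that bears the group and C6 is the bare methylene end. Drawn out for the methyl member, the reaction is `CC(=O)/[CH:5]=[N+:1](\C)[CH2-:9].C[CH:2]=[CH2:6]>>CC(=O)[C@H:5]1[N:1](C)[CH2:9][CH2:6][C@H:2]1C`. Two bonds form, C5-C2 and C9-C6, and the double bonds C2-C6 and C5-N1 drop to single bonds. The products, `CC(=O)[C@@H:5]1[C@H:2](C)[CH2:6][CH2:9][N:1]1C` and `COC(=O)O[C@H:2]1[CH2:6][CH2:9][N:1](C)[C@H:5]1[C:3](C)=O`, each hold a ring of five atoms. The one change between the two reactions is the group on C2, and C2 is itself an atom that gains a bond.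

The forecaster reasoned that the acetyl group would pull electron density out of the dipole. The forecaster argued that the addition would hang on how readily the alkene gives up electron density. A methyl group should be only a weak donor. An oxygen on C2 should raise the occupied level of the alkene and should put a large coefficient on C6. The forecaster concluded that the methoxycarbonyloxy member would have the lower barrier. The forecaster also guessed a size for the gap between the two barriers.

The setting, unless another is named: electronic energy, ωB97M-V/def2-TZVP//B3LYP-D3(BJ)/def2-SVP, the gas phase, with a barrier measured from the separated molecules. On the order of the two barriers, the blind forecast that the methoxycarbonyloxy member would have the lower barrier holds: the barrier in electronic energy above the separated molecules at ωB97M-V/def2-TZVP//B3LYP-D3(BJ)/def2-SVP in the gas phase for the methyl member, 5.5 kcal/mol, is higher than that for the methoxycarbonyloxy member, 1.0 kcal/mol. The blind forecast of 2.0 kcal/mol for the gap by which the methoxycarbonyloxy member would lie below the other, both barriers taken in electronic energy above the separated molecules at ωB97M-V/def2-TZVP//B3LYP-D3(BJ)/def2-SVP in the gas phase, came out 2.5 kcal/mol too small. With the methoxycarbonyloxy group on C2, the barrier in electronic energy above the separated molecules at ωB97M-V/def2-TZVP//B3LYP-D3(BJ)/def2-SVP in the gas phase of the methoxycarbonyloxy member lies 4.5 kcal/mol below that of the methyl member.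

Now for the transition state of each member, endo in both, with the acetyl C=O s-cis to the C5-N1 double bond in both. By bond order is meant the Wiberg bond order in the IAO basis, by charge the IAO charge, at B3LYP-D3(BJ)/def2-SVP. The group stands on C2. The bonds to ask about are C5-C2, which ends on that carbon, and then C9-C6, at the other end of the alkene. The two members are about the same in the share of its change in bond order that C5-C2 has made, the share of its change in bond order that C9-C6 has made, the charge on C5 and the charge on C9, all at the transition state. On the position along the path, the transition state is early in both members.

The atom that carries the group is the next place to look: the charge on C2 at the transition state of the methyl member, -0.13 e, is more negative than that at the transition state of the methoxycarbonyloxy member, 0.03 e. Across the alkene, C6 shows -0.31 e on C6 at the transition state of the methyl member and -0.33 e on C6 at the transition state of the methoxycarbonyloxy member.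

Where the step ends is the next question, and there the reaction energy in electronic energy between the separate, relaxed molecules of the two sides at ωB97M-V/def2-TZVP//B3LYP-D3(BJ)/def2-SVP in the gas phase for the methyl member, -60.0 kcal/mol, is higher than that for the methoxycarbonyloxy member, -61.5 kcal/mol. One further pair of barriers remains to set beside the first: the barrier in electronic energy above the separated molecules at B3LYP-D3(BJ)/def2-SVP in the gas phase for the methoxycarbonyloxy member, -4.7 kcal/mol, is lower than that for the methyl member, 1.2 kcal/mol.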